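`CC/[CH:7]=[N+:6](/C)[O-:9].C[C:2](CO)=[CH2:8]`

In both reactions the same molecule, `CC/[CH:7]=[N+:6](/C)[O-:9]`, meets a terminal alkene whose C2 carries a methyl group and whose C8 is an unsubstituted methylene end. Two bonds form, C7-C2 and O9-C8, and the atoms C7, N6, O9, C8 and C2 close into a five-membered ring. C7-N6 and C2-C8 each drop to a single bond. One group differs, the second substituent on C2: the hydroxymethyl member has `C[C:2](CO)=[CH2:8]`, the methoxy member `CO[C:2](C)=[CH2:8]`. In the hydroxymethyl group a carbon stands between the oxygen and C2; in the methoxy group the oxygen is bonded directly to C2. Either way the varied group sits on an atom that gains a bond, next to C8, the alkene end of the other new bond.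

What does this exchange do to the barrier? Does it touch C7-C2 alone, or O9-C8 as well? And where does the step end in each case? Unless something else is named, an energy here is an electronic energy at ωB97M-V/def2-TZVP on geometries from B3LYP-D3(BJ)/def2-SVP in the gas phase and a barrier is counted from the separated molecules. Each member's transition state is the endo one; the exo paths are not compared here. Endo and exo go by the alkene's methyl group here, and not by the group that is varied. For the barrier itself, going from the methoxy member to the hydroxymethyl member lowers the barrier in electronic energy above the separated molecules at ωB97M-V/def2-TZVP//B3LYP-D3(BJ)/def2-SVP in the gas phase by 4.9 kcal/mol, from 26.5 kcal/mol to 21.6 kcal/mol.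

Progress along each new bond is judged by its order: by bond order is meant the Wiberg bond order in the IAO basis, at B3LYP-D3(BJ)/def2-SVP. The bond to ask about at once is C7-C2, at the carbon that carries the varied group, and beside it O9-C8, at the neighbouring carbon. Do their lengths and their progress differ between the members? The two members are about the same in the C7-C2 distance, the O9-C8 distance, the share of its change in bond order that C7-C2 has made and the share of its change in bond order that O9-C8 has made, all at the transition state. How do the two new bonds stand against each other within the hydroxymethyl member? C7-C2 and O9-C8 are about equally far along at the transition state of the hydroxymethyl member. And where on the path does the saddle point lie? The transition state is central in both members.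

Each product holds the varied group on the ring carbon C2. Across the whole step, the reaction energy in electronic energy between the separate, relaxed molecules of the two sides at ωB97M-V/def2-TZVP//B3LYP-D3(BJ)/def2-SVP in the gas phase for the hydroxymethyl member, -32.2 kcal/mol, is lower than that for the methoxy member, -23.4 kcal/mol. With the method that supplied the geometries, the barrier in electronic energy above the separated molecules at B3LYP-D3(BJ)/def2-SVP in the gas phase for the hydroxymethyl member, 15.2 kcal/mol, is lower than that for the methoxy member, 20.0 kcal/mol.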